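`[CH3:9][OH:8].N#Cc1cccc(C[CH:5]=[O:4])c1>>[CH2:9]=[O:8].N#Cc1cccc(C[CH2:5][OH:4])c1`

`[CH3:9][OH:8].FC[CH:5]=[O:4]>>[CH2:9]=[O:8].FC[CH2:5][OH:4]`

The pair shown is made of two reactions of a single class: each time, from left to right as drawn, an uncatalysed transfer of two hydrogens from an alcohol to a carbonyl group.

Both the 3-cyanophenyl member and the fluoro member have methanol on the left-hand side and formaldehyde on the right-hand side, with the same labels: C9 is the carbon of that one-carbon partner and O8 its oxygen. Each member also has an aldehyde on the left-hand side, with C5 as the carbonyl carbon and O4 as the carbonyl oxygen, and the primary alcohol of the same carbon skeleton on the right-hand side. In each case, the right-hand side has two bonds that the left-hand side lacks, H9-C5 and H8-O4, and two bonds of the left-hand side are gone, H9-C9 and O8-H8. C9-O8 rises to a double bond, and C5-O4 drops to a single bond. The one group that is changed is the substituent on the methylene carbon next to C5: in the 3-cyanophenyl member it is a benzene ring with a cyano group meta to that methylene carbon, and in the fluoro member it is a fluorine atom. On each side of each reaction, this group stands on that methylene carbon, one bond away from C5, and on none of the atoms whose bonds change.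

The structures of reactants and products were optimised once, in the gas phase, and both media use them; two reaction energies within 1.0 kcal/mol of each other are too close to call; otherwise the more negative one is named as the lower; a reaction energy is, for both members, the difference between the separate, relaxed molecules of the two sides, left-hand side subtracted from right-hand side; what is compared throughout is the electronic reaction energy at B3LYP-D3(BJ)/def2-SVP.

In the gas phase, 2.7 kcal/mol is computed as the reaction energy of the 3-cyanophenyl member, 0.1 kcal/mol as that of the fluoro member; the fluoro member's reaction energy is the lower of the two, by 2.6 kcal/mol.

The 3-cyanophenyl member's reaction energy in a conductor-like polarizable continuum model of toluene amounts to 3.7 kcal/mol, the fluoro member's to 0.4 kcal/mol; the fluoro member's reaction energy is the lower of the two, by 3.3 kcal/mol.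

The difference, the fluoro member's reaction energy less the 3-cyanophenyl member's, is itself a reaction energy: that of a formal exchange, the fluoro member's reaction run forwards and the 3-cyanophenyl member's run backwards.

The shifts from the gas phase to the conductor-like model of toluene are +1.0 kcal/mol (the 3-cyanophenyl member) and +0.3 kcal/mol (the fluoro member); the difference was -2.6 kcal/mol and becomes -3.3 kcal/mol: a change of 0.7 kcal/mol.

From 224 reactions of this class 250 pairs were formed and counted: one reaction energy shifts by 0.5 kcal/mol and a pair's difference by 0.3 kcal/mol (median sizes); in eight pairs out of ten the difference changes by 0.6 kcal/mol at most; of 160 pairs with a lower member in the gas phase, that member is still the lower in the conductor-like model of toluene in 152, the other one in none, and the call is too close in 8; this pair is one of the pairs counted for the class.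

Looking ahead to the next pair of this class, take the difference in the conductor-like model of toluene to be its value in the gas phase: within 0.6 kcal/mol of that value eight times out of ten; of the 160 ranked pairs the ranking survives in 152; one reaction energy alone shifts by 0.5 kcal/mol in the median, more than the 0.3 kcal/mol of a difference but short of double; the 0.6 kcal/mol reflects how the differences scatter, not how accurate the continuum model is.

Held against that rule, this pair's difference changes by 0.7 kcal/mol, outside the rule's 0.6 kcal/mol; in the gas phase as in the conductor-like model of toluene, the lower reaction energy belongs to the fluoro member.

How often such an estimate holds was counted on some computed cases of the class; for further cases it may hold less often.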